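Reaction to work through: `COc1ccc(cc1)Nc1nc[n:4]c2c1cn[nH]2.[CH2:9](C=C)[Br:7]>>N(c1ccc(cc1)OC)c1nc[n+:4]([CH2:9]C=C)c2[nH]ncc21.[Br-:7]`. Reading the left side, N4 is a ring nitrogen with no hydrogen on it. One neighbour of N4 is a ring carbon with a single hydrogen, and that carbon also carries the second nitrogen of the ring. The other neighbour is a fusion carbon shared by the two rings, and it is bonded to the ring nitrogen that carries a hydrogen. The amino group bearing the methoxyphenyl ring stands on a ring carbon that is not bonded to N4. In the other partner, C9 is a methylene carbon carrying Br7 and a vinyl group. On the right side, N4 carries the allyl group and a formal positive charge, and Br7 is bromide. So N4-C9 forms and C9-Br7 breaks. The hydrogen on the other ring nitrogen is kept in the product.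

The step is an SN2 attack on an alkyl halide by a pyridine-type ring nitrogen.

Open questions for me: how stretched is C9-Br7 at the saddle point, and how close has N4 come to C9? Which partner gives up charge? How high is the barrier?

Geometry, picture by picture. The reactant side has C9-Br7 of length 1.96 Å in the path's first minimum. The saddle point shows 1.91 Å for N4-C9 and 2.60 Å for C9-Br7 in the transition state. The product side has an N4-C9 length of 1.47 Å at the end of the path.

Now the bonding, with a note for later: Wiberg bond orders and charges were computed with GFN2-xTB. The saddle point carries an N4-C9 bond order of 0.39 at the saddle and a C9-Br7 bond order of 0.42.

Which way does the charge go between the partners? The substrate has given up charge at the saddle point, and the allyl bromide has taken up charge at the transition state.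

Remaining question: the height.

A neural network potential named OrbMol v2 provided both geometries and energies.

For the number below, gas-phase free energy (low modes after Grimme, at 298 K and 1 atm) is meant, counted from the two partners' complex, except where stated.

For this step the computation shows a barrier that comes to 35.0 kcal/mol. One starting conformer lies behind the barrier. The potential imitates ωB97M-V with def2-TZVPD.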